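Student: Which groups sit at the reacting atoms of this step, and which bonds change between them?

Tutor: Start from the reaction as drawn: `COC(=O)[c:2]1oc(=O)[cH:1][cH:9][cH:6]1.CO[C:4]#[C:8]C>>COC(=O)[C@@:2]12OC(=O)[C@@H:1]([CH:9]=[CH:6]1)[C:4](OC)=[C:8]2C`. The step drawn here, read from left to right, is a Diels-Alder reaction of a 2-pyrone with an alkyne.

Take the pyrone first. Its six-membered ring holds one oxygen and one carbonyl carbon, and the other four ring atoms run C2, C6, C9, C1. C2 stands next to the ring oxygen and carries a methyl ester group. C1 stands next to the ring carbonyl carbon and carries one hydrogen. C6 and C9, the two atoms between them, carry one hydrogen each. In the alkyne, a triple bond joins C4 and C8; C4 carries a methoxy group and C8 carries a methyl group.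

Now look at the new connections. Two bonds form, C1-C4 and C2-C8. The carbon with the methoxy group is bonded to the carbon with the hydrogen, and the carbon with the methyl group is bonded to the carbon with the ester group.

Draw the pyrone ring with alternating bonds, and it has double bonds at C1-C9 and C6-C2 and a single bond at C9-C6. In the product, C1-C9 and C6-C2 are single bonds, C9-C6 is a double bond, and C4-C8 is a double bond. C1 and C2 are bridgeheads in the product, linked by three bridges of two atoms each: C9 and C6, C4 and C8, and the ring oxygen with the carbonyl carbon.

The geometries are those optimised in the gas phase, and a solvent model enters by single-point energies on them; one level serves throughout, B3LYP-D3(BJ)/def2-SVP, and the energies are electronic; barriers are heights above the separated molecules. This step has a barrier of 17.6 kcal/mol in the gas phase and one of 18.5 kcal/mol in a conductor-like polarizable continuum model of toluene: the change of medium shifts the barrier by +0.9 kcal/mol. Across the 389 steps counted in this class, the median shift of the barrier is +0.7 kcal/mol; eight of ten lie between +0.3 kcal/mol and +1.2 kcal/mol; this step, itself counted, lies within that span. If a further step of this class is in question, the estimate of the barrier in the conductor-like model of toluene is the value in the gas phase plus 0.7 kcal/mol, the margin being 0.5 kcal/mol (so far does the span reach from its median); the margin is on the shift alone, not on how true the continuum model is; with 0.5 kcal/mol of margin on 0.7 kcal/mol, eight cases of ten share the sign of the shift, while its size runs from +0.3 kcal/mol to +1.2 kcal/mol. This step's barrier by the rule is 17.6 kcal/mol plus 0.7 kcal/mol, which is 18.3 kcal/mol, while the conductor-like model of toluene gives 18.5 kcal/mol; the gap, 0.2 kcal/mol, lies inside the margin; with nothing added the gap would be 0.9 kcal/mol.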